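Student: When somebody quotes the barrier of this cycloaddition, which number do they mean?

Tutor: Look at the structures before any number. The diene `Cl[C:2]1=[CH:9][CH:6]=[CH:8]C1` is a five-membered ring that carries chlorine on C2, one end of its diene unit; the other end, C8, bears only hydrogen. Its partner `[CH2:1]=[CH:4]C(=O)C(F)(F)F` has a methylene end, C1, and a carbon C4 that carries the carbonyl group, with a trifluoromethyl group on the far side of that carbonyl. C2-C1 forms and C8-C4 forms. C9-C6 rises to a double bond, while C2-C9, C6-C8 and C1-C4 each drop to a single bond. The reacting atoms make a ring of six at the transition state, which is endo, with the carbonyl group s-cis to the reacting C1-C4 double bond.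

From the structures alone, the forecaster reasoned that a cyclic diene with its ends kept close should react readily. It reasoned further that the trifluoromethyl ketone would pull the climb down again. For the reaction energy, the forecaster argued that trading two pi bonds for two sigma bonds should release a good deal of energy, and that the bicyclic frame and the chlorine on a quaternary carbon would take back only a small part.

Now a convention is needed: what follows is electronic energy at ωB97M-V/def2-TZVP on geometries from B3LYP-D3(BJ)/def2-SVP in the gas phase wherever nothing else is named, with each barrier counted from the separated molecules. For this saddle point the calculation finds a barrier of 8.8 kcal/mol in electronic energy above the separated molecules at ωB97M-V/def2-TZVP//B3LYP-D3(BJ)/def2-SVP in the gas phase. On the height of the climb, the blind forecast of 12.0 kcal/mol for the barrier in electronic energy above the separated molecules at ωB97M-V/def2-TZVP//B3LYP-D3(BJ)/def2-SVP in the gas phase lies 3.2 kcal/mol over the calculated value. The product side comes out with a -32.5 kcal/mol reaction energy in electronic energy between the separate, relaxed molecules of the two sides at ωB97M-V/def2-TZVP//B3LYP-D3(BJ)/def2-SVP in the gas phase. The blind forecast of -35.0 kcal/mol for the reaction energy in electronic energy between the separate, relaxed molecules of the two sides at ωB97M-V/def2-TZVP//B3LYP-D3(BJ)/def2-SVP in the gas phase lies 2.5 kcal/mol under the calculated value.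

The same saddle point can be quoted in other kinds of energy. Adding zero-point energy yields a barrier of 10.6 kcal/mol in electronic energy with zero-point energy above the separated molecules at ωB97M-V/def2-TZVP//B3LYP-D3(BJ)/def2-SVP in the gas phase. The next kind is a barrier of 9.8 kcal/mol in enthalpy above the separated molecules at ωB97M-V/def2-TZVP//B3LYP-D3(BJ)/def2-SVP in the gas phase. Then comes a barrier of 24.2 kcal/mol in free energy (harmonic, 1 atm) above the separated molecules at ωB97M-V/def2-TZVP//B3LYP-D3(BJ)/def2-SVP in the gas phase. In the treatment of low modes after Grimme, the entropy of each vibration lies between that of a harmonic oscillator and that of a free rotor, closer to the rotor the softer the vibration is, while zero-point energy and enthalpy stay harmonic. With it one has a barrier of 24.9 kcal/mol in free energy (low modes after Grimme, 1 atm) above the separated molecules at ωB97M-V/def2-TZVP//B3LYP-D3(BJ)/def2-SVP in the gas phase. With the other standard state it is a barrier of 23.0 kcal/mol in free energy (low modes after Grimme, 1 M) above the separated molecules at ωB97M-V/def2-TZVP//B3LYP-D3(BJ)/def2-SVP in the gas phase.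

Last, the level of theory on unchanged geometries: with the saddle point and the minima on both sides kept as optimised at B3LYP-D3(BJ)/def2-SVP, the barrier in electronic energy above the separated molecules in the gas phase comes to 2.2 kcal/mol at B3LYP-D3(BJ)/def2-SVP, 1.8 kcal/mol at B3LYP-D3(BJ)/6-31G(d), 6.8 kcal/mol at B3LYP-D3(BJ)/def2-TZVP, 6.9 kcal/mol at ωB97X-D/def2-SVP and 8.8 kcal/mol at ωB97M-V/def2-TZVP. Against the geometry's own level, in electronic energy in the gas phase, the change from B3LYP-D3(BJ)/def2-SVP to B3LYP-D3(BJ)/def2-TZVP//B3LYP-D3(BJ)/def2-SVP raises the barrier, counted from the separated molecules, by 4.6 kcal/mol. For the other functional, in electronic energy in the gas phase, the change from B3LYP-D3(BJ)/def2-SVP to ωB97X-D/def2-SVP//B3LYP-D3(BJ)/def2-SVP raises the barrier, counted from the separated molecules, by 4.8 kcal/mol.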